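Which bonds have to be made and which broken in `[N-:2]=[N+:8]=[O:7].COc1ccc(C[C:1]#[CH:4])cc1>>COc1ccc(C[c:1]2[o:7][n:8][n:2][cH:4]2)cc1`? As drawn, from left to right, this step is a 1,3-dipolar cycloaddition of nitrous oxide to an alkyne. Two bonds form, O7-C1 and N2-C4, and none is drawn as breaking. What do you have on the left? First comes nitrous oxide, a chain of three atoms, N2, N8 and O7, joined by two double bonds, with a formal minus charge on N2 and a formal plus charge on N8. Its partner is an alkyne, with C1 and C4 joined by a triple bond. What sits at those two carbons? C4, the partner of N2, carries a hydrogen. C1, the partner of O7, carries a methylene group, and that group links it to a benzene ring with a methoxy group para to the methylene. And on the right? You see one neutral molecule with no formal charges, built on a five-membered ring of O7, N8, N2, C4 and C1. All barriers rest on electronic energies from B3LYP-D3(BJ)/def2-SVP; the zero of every barrier is the separated molecules; every structure stays as optimised in the gas phase; a solvent model changes the energy alone. This step's barrier is 23.6 kcal/mol in a conductor-like polarizable continuum model of acetonitrile and 22.6 kcal/mol in the SMD (solvation model based on density) continuum model of acetonitrile; the shift with the change of model is -1.0 kcal/mol. With 99 steps of this class counted, the shifts centre on a median of -1.1 kcal/mol, with eight of ten inside -1.2 kcal/mol to -0.7 kcal/mol; this step, itself counted, lies within that span. As for a further step of this class, the class's rule gives that step's barrier in the SMD model of acetonitrile as the one in the conductor-like model of acetonitrile less 1.1 kcal/mol; the margin that goes with the estimate is 0.4 kcal/mol (so far does the span reach from its median); the margin speaks of the shift alone and leaves open whether either model is right. Taking this step as the case, 23.6 kcal/mol less 1.1 kcal/mol is 22.5 kcal/mol, and the calculation in the SMD model of acetonitrile has 22.6 kcal/mol; the two lie 0.1 kcal/mol apart, inside the margin; without the 1.1 kcal/mol of the rule the gap is 1.0 kcal/mol.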